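In `CO[C:1]#[CH:5].c1ccc2c(c1)O[BH:7]O2>>CO/[CH:1]=[CH:5]/[B:7]1Oc2ccccc2O1`, C5-B7 and C1-H7 have to be made and B7-H7 has to be broken. The step drawn here, read from left to right, is a hydroboration of an alkyne by a free monomeric borane, boron and hydrogen adding to one side over four centres.

What are the two molecules? One is methoxyacetylene: a methyl group on an oxygen, and on that oxygen the carbon C1, joined to C5 by a triple bond. The other is catecholborane, in which B7 stands in a five-membered ring with two oxygens and two neighbouring carbons of a benzene ring.

What sits at the reacting atoms? C1 bears the methoxy oxygen, and C5 bears the terminal hydrogen of the alkyne. B7 bears the two ring oxygens and H7.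

Which end of the alkyne takes which atom? Boron adds at the terminal carbon C5, and H7 adds at C1, the carbon that carries the methoxy oxygen.

What is new in the product? In `CO/[CH:1]=[CH:5]/[B:7]1Oc2ccccc2O1`, C5-C1 is a double bond, C1 bears the former H7, and C5 bears B7. The methoxy group and the boron stand on opposite sides of that double bond as drawn.

Gas phase, electronic energies, barriers from the separated molecules; the geometries come from B3LYP-D3(BJ)/def2-SVP. This step's barrier is 24.0 kcal/mol at B3LYP/def2-SVP and 19.5 kcal/mol at B3LYP-D3(BJ)/def2-SVP: it moves by -4.5 kcal/mol. Of its class 126 steps are computed alike: for them that move has a median of -6.3 kcal/mol, and eight of ten lie between -8.4 kcal/mol and -5.3 kcal/mol: this step lies over the upper end of that span. For a next step computed alike, put the B3LYP-D3(BJ)/def2-SVP barrier at the B3LYP/def2-SVP barrier plus the class's median, allowance 2.1 kcal/mol: it held in eight of ten or more of these steps. The bare distance between this step's two barriers is 4.5 kcal/mol; with the median added the sum reads 17.7 kcal/mol and misses by 1.8 kcal/mol: within the allowance; the allowance is the greater distance from the median to an end of the span, so a step past the end nearer the median may still lie within it. This step is one of the 126 steps counted.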